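As drawn, the reactant `C=C(C)[N:8]([NH2:4])[CH2:7][OH:5]` carries three groups on N8: an isopropenyl group, the amino nitrogen N4 with its hydrogens, and the methylene carbon C7, which in turn bears the hydroxyl oxygen O5. The labelled form is `C=C(C)[N:8]([NH2:4])[CH2:7][OH:5]`. The products are the dipole `[H]/[N:4]=[N+:8](/[CH2-:7])C(=C)C`, drawn with a positive formal charge on N8 and a negative one on C7, and a molecule of water, `[OH2:5]`. Three bonds change in the drawing. O5-H4 forms. C7-O5 breaks. N4-H4 breaks. The reacting atoms H4, N4, N8, C7 and O5 make up a ring of five atoms at the transition state.

What would one expect from these structures alone? The forecaster reasoned that the lone pair on N8 pushes the hydroxyl group away from C7. It reasoned that this lone pair is partly engaged with the isopropenyl group, so that N8 should be a weakened donor. The forecaster thought that the hydroxyl group leaves with no acid to assist it, and it thought that the cleavage at carbon should therefore be the hard part of the step. The forecaster judged the product to be a costly charge-separated species, so the transition state was expected to be late. On the sequence, the forecaster argued that oxygen would become basic only once its link to carbon lengthens, so the carbon-oxygen cleavage should come before the arrival of the proton on oxygen. The forecaster pictured all of this as a single passage, and no intermediate was expected. From the unassisted leaving group, the weakened donor and the costly product, the forecaster inferred its value for the barrier.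

Two conventions are needed for following the path. For the energies, energies are given in electronic energy at B3LYP-D3(BJ)/def2-SVP in the gas phase, unless something else is named, and a barrier is counted from the minimum at the reactant end of the path. For the bonding, by bond order is meant the Wiberg bond order in the IAO basis, by charge the IAO charge.

The place to look near the reactant end is the contact between H4 and O5, beside the two bonds that are to break: at 27% of the stretch of the path in which the bonds change the electronic energy at B3LYP-D3(BJ)/def2-SVP in the gas phase is 29.7 kcal/mol above the minimum at the reactant end of the path, with O5-H4 at 1.82 Å (bond order 0.08), C7-O5 at 1.76 Å (0.75), N4-H4 at 1.03 Å (0.84). The next thing to ask is where the top of the profile stands within this stretch, and the calculation gives that the transition state lies at 76% of the stretch of the path in which the bonds change. On the position of the transition state: the blind forecast that the transition state would be late does not hold: judged by how far the bond changes have come, the transition state is central.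

The height of that top is what the calculation gives as a barrier of 53.6 kcal/mol in electronic energy above the minimum at the reactant end of the path at B3LYP-D3(BJ)/def2-SVP in the gas phase. A single-point evaluation on the same geometries gives a barrier of 55.3 kcal/mol in electronic energy above the minimum at the reactant end of the path at ωB97M-V/def2-TZVP//B3LYP-D3(BJ)/def2-SVP in the gas phase. On the height: the blind forecast of 40.0 kcal/mol for the barrier in electronic energy above the minimum at the reactant end of the path at B3LYP-D3(BJ)/def2-SVP in the gas phase came out 13.6 kcal/mol too low.

The proton H4 takes part in two of the changing bonds, and for this pair the calculation states that along the path O5-H4 and N4-H4 change together. On the sequence of cleavage at carbon and proton arrival at oxygen: the blind forecast that C7-O5 would change before O5-H4 along the path has the numbers leaning in its favour: they put C7-O5 ahead, though not by enough on every measure for a firm call.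

Toward the product end the points of interest are the water molecule taking shape and its remaining contacts with C7 and N4: at 98% of the stretch of the path in which the bonds change the electronic energy at B3LYP-D3(BJ)/def2-SVP in the gas phase is 40.5 kcal/mol above the minimum at the reactant end of the path, with O5-H4 at 1.01 Å (bond order 0.72), C7-O5 at 2.38 Å (0.07), N4-H4 at 1.65 Å (0.18). On the shape of the path: the blind forecast that the path would run in one stage holds: the path has a single stage.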